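What happens in this step, `Fc1c(F)c(F)c([C@@H:4]([CH:2]=[CH2:1])[O:7][C:9](C(Cl)(Cl)Cl)=[NH:5])c(F)c1F>>Fc1c(F)c(F)c(/[CH:4]=[CH:2]/[CH2:1][NH:5][C:9](C(Cl)(Cl)Cl)=[O:7])c(F)c1F`, and how high is its barrier?

Start with the bonds that have to be made and broken: N5-C1 forms and O7-C4 breaks. As drawn, from left to right, this step is a [3,3]-sigmatropic rearrangement of an allylic imidate to an amide (the Overman type).

Take the reactant atom by atom. C4 is a stereocentre as drawn, and it bears one hydrogen, a pentafluorophenyl ring, a vinyl group and O7. That vinyl group is C2, which carries one hydrogen and is doubly bonded to C1, a methylene end. O7 joins C4 to C9. C9 bears a trichloromethyl group and is doubly bonded to N5, and N5 carries one hydrogen. N5 and C1 share no bond in the reactant: they stand at the two ends of a chain of six atoms, N5, C9, O7, C4, C2 and C1. At the saddle point these six reacting atoms form a ring, a chair.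

Beside N5-C1 and O7-C4, four other bonds change their order. C9-O7 rises to a double bond, and N5-C9 drops to a single bond. C4-C2 rises to a double bond, and C2-C1 drops to a single bond.

In the product, N5 is bonded to C1 and still bears its hydrogen, and C9 is now a carbonyl carbon with O7 as its oxygen and the trichloromethyl group still on it. C4 keeps the pentafluorophenyl ring, has lost its oxygen and is no longer a stereocentre. The new double bond C4-C2 is drawn trans, with that ring and C1 on opposite sides.

Both barriers are electronic energies in the gas phase, counted from the reactant at its lowest located minimum, on geometries from B3LYP-D3(BJ)/def2-SVP. Between B3LYP/def2-SVP and B3LYP-D3(BJ)/def2-SVP this step's barrier moves by -2.4 kcal/mol: from 28.9 kcal/mol to 26.5 kcal/mol. In its class, 122 steps computed alike, the same change comes to -3.3 kcal/mol in the median and to between -5.6 kcal/mol and -2.0 kcal/mol in eight of ten: this step lies inside that span. A next step of this class computed alike: its barrier at B3LYP/def2-SVP plus the class's median, give or take 2.3 kcal/mol, is what to expect at B3LYP-D3(BJ)/def2-SVP: it held in eight of ten or more of these steps. On this step itself 28.9 kcal/mol with the median added gives 25.6 kcal/mol, 0.9 kcal/mol from the 26.5 kcal/mol at B3LYP-D3(BJ)/def2-SVP: within that allowance; taken as it is, the barrier at B3LYP/def2-SVP misses that at B3LYP-D3(BJ)/def2-SVP by 2.4 kcal/mol; this step is itself among the 122 steps counted. On the same geometries the more reliable ωB97M-V/def2-TZVP gives this step a barrier of 34.1 kcal/mol.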